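`C[C:5]#[N+:6][N-:8][C:3](c1ccccc1Cl)=[CH2:2]`

Which bonds have to be made and broken when C5-C2 closes in `C[C:5]#[N+:6][N-:8][C:3](c1ccccc1Cl)=[CH2:2]>>C[C:5]1=[N:6][N:8]=[C:3](c2ccccc2Cl)[CH2:2]1`, and what barrier does the step have?

The step drawn here, read from left to right, is a 1,5-electrocyclisation of an N-vinyl nitrile imine.

Of the bonds that change, one has to be made from nothing: C5-C2 forms between the two ends of the open chain. Outright breaking is absent from the drawing, and the remaining changes are changes of order. C3-C2 drops to a single bond, and N8-C3 rises to a double bond. C5-N6 is drawn as a triple bond on the left and as a double bond on the right.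

The reactant is an open chain of five heavy atoms, running from C5 through N6 and N8 to C3 and on to C2. C5 is one end of this chain and carries a methyl group. N6, bonded to C5 and N8, bears the formal positive charge, and N8, bonded to N6 and C3, bears the formal negative charge. C3 carries an ortho-chlorophenyl group, and C2, the other end of the chain, is a methylene end with two hydrogens. The whole molecule is neutral, with its two formal charges on neighbouring nitrogen atoms.

The product is a five-membered ring with no formal charges. What is new in it is the ring closure at C5-C2, which leaves C2 as a ring methylene between C3 and C5, and the two carbon-nitrogen double bonds, C5-N6 and N8-C3. The methyl group and the ortho-chlorophenyl group stand on C5 and C3 on both sides of the arrow.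

Counted from the reactant at its lowest located minimum: electronic energies, gas phase, geometries from B3LYP-D3(BJ)/def2-SVP throughout.

From B3LYP-D3(BJ)/def2-SVP to B3LYP-D3(BJ)/def2-TZVP this step's barrier goes from 16.2 kcal/mol to 15.0 kcal/mol: by -1.2 kcal/mol.

Its class, 100 steps computed alike, has a median of -1.2 kcal/mol for that change, with eight of ten from -1.5 kcal/mol to -0.8 kcal/mol: this step lies inside that span.

What to allow for on a next step of this class computed alike: 0.4 kcal/mol around the barrier at B3LYP-D3(BJ)/def2-SVP with the class's median added, as in eight of ten or more of these steps.

For this step the sum is 15.0 kcal/mol and the barrier at B3LYP-D3(BJ)/def2-TZVP 15.0 kcal/mol: 0.0 kcal/mol apart, within the allowance; without the median added the miss is 1.2 kcal/mol; this step is itself among the 100 steps counted.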